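`[CH2:7]=[O+:6][O-:9].O=C(C1CC1)[CH:4]=[CH2:2]>>O=C(C1CC1)[C@@H:4]1[O:9][O:6][CH2:7][CH2:2]1`

`[CH2:7]=[O+:6][O-:9].O=C(c1ccco1)[CH:4]=[CH2:2]>>O=C(c1ccco1)[C@@H:4]1[O:9][O:6][CH2:7][CH2:2]1`

The pair shown is made of two reactions of a single class: each time, from left to right as drawn, a 1,3-dipolar cycloaddition of a carbonyl oxide to an alkene.

One group is changed between the two drawings: a three-carbon ring in the cyclopropyl member, and in the 2-furyl member a five-membered ring with one oxygen, joined through the carbon next to that oxygen. On the left-hand side of each reaction stand two molecules. One is the same in both members: the carbonyl oxide, with C7 as its methylene end, O6 in the middle bearing the positive charge and O9 at the other end bearing the negative charge. The other is a vinyl ketone with the double bond C2-C4, and C4 is bonded to the carbonyl carbon. On the right-hand side of each reaction stands one molecule, which has a five-membered ring of three carbons and two oxygens. Its ring atoms, in sequence, are C4, O9, O6, C7 and C2. Two bonds form, C7-C2 and O9-C4, and these close the ring. C7-O6 drops to a single bond, and so does C2-C4. The formal charges of the left-hand side are gone. The changed group stands on neither C2 nor C4. On both sides it sits on the carbonyl carbon, and that carbon is bonded to C4, so one atom lies between the group and an atom whose bonds change.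

Lower means further towards the negative; at 1.0 kcal/mol or less apart, two reaction energies are too close to call; gas phase and electronic energy are common to the four reaction energies; the structures of reactants and products were optimised once, at B3LYP-D3(BJ)/def2-SVP, and both levels use them; a reaction energy is, for both members, the difference between the separate, relaxed molecules of the two sides, left-hand side subtracted from right-hand side.

At B3LYP-D3(BJ)/def2-SVP the cyclopropyl member shows a reaction energy of -68.0 kcal/mol, the 2-furyl member one of -65.6 kcal/mol: the cyclopropyl member is lower in reaction energy by 2.4 kcal/mol.

Taken at B3LYP-D3(BJ)/def2-TZVP, the reaction energy is -61.1 kcal/mol in the cyclopropyl member's case and -58.7 kcal/mol in the 2-furyl member's, so that the cyclopropyl member lies 2.4 kcal/mol lower.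

The 2-furyl member's reaction energy less the cyclopropyl member's equals the energy of an exchange on paper, in which the 2-furyl member's reaction runs forwards and the cyclopropyl member's backwards.

From B3LYP-D3(BJ)/def2-SVP to B3LYP-D3(BJ)/def2-TZVP, +6.9 kcal/mol is the shift of the cyclopropyl member's reaction energy and +6.9 kcal/mol that of the 2-furyl member's; the difference is +2.4 kcal/mol both times: unchanged to the tenth.

For this class the count runs over 196 pairs, which draw on 175 reactions: the median shift of a reaction energy is 6.9 kcal/mol in size, the median change of a difference 0.4 kcal/mol; eight in ten differences change by 0.9 kcal/mol or less; for the 136 pairs that can be ranked at B3LYP-D3(BJ)/def2-SVP, the ranking at B3LYP-D3(BJ)/def2-TZVP is the same in 126, reversed in none and too close to call in 10; this pair was itself counted for the class.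

In the case of one more pair from this class, the difference at B3LYP-D3(BJ)/def2-SVP serves as the estimate at B3LYP-D3(BJ)/def2-TZVP, to within 0.9 kcal/mol eight times out of ten; the lower member stays the lower in 126 of 136 pairs that can be ranked; a difference changes by 0.4 kcal/mol in the median, a reaction energy on its own shifts by 6.9 kcal/mol: at least twice as much; the accuracy of either level is not what these counts test.

The rule holds exactly here: the difference is the same to the tenth at both settings; at B3LYP-D3(BJ)/def2-SVP as at B3LYP-D3(BJ)/def2-TZVP, the lower reaction energy belongs to the cyclopropyl member.

How often such an estimate holds was counted on some computed cases of the class; for further cases it may hold less often.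

The reaction energies are better taken from ωB97M-V/def2-TZVP, which on the same geometries gives -71.6 kcal/mol for the cyclopropyl member and -69.3 kcal/mol for the 2-furyl member.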